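In `C[n:3]1[n:8][c:5](-c2ccco2)[o:9][c:6]1=O`, a methyl group sits on N3, and a furan ring, attached through the carbon next to its own oxygen, sits on C5. C6 carries a carbonyl oxygen outside the ring and stands between N3 and O9, while O9 links C6 to C5. N8 bears no substituent; its two neighbours are N3 and C5, and it is joined to C5 by a drawn double bond. The heterocycle that carries the furan has five atoms: two nitrogens, two carbons and one oxygen. The atoms C6 and O9 are neighbours in this ring, and each is an end of a bond that is lost in the reaction. C5-O9 breaks and N3-C6 breaks, and the ring comes apart into two molecules. One is carbon dioxide, `O=[C:6]=[O:9]`, in which C6-O9 rises to a double bond. The other is the open chain `C[N-:3][N+:8]#[C:5]c1ccco1`, in which C5-N8 rises to a triple bond, N8 bears a positive formal charge and N3 a negative one.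

Of this reaction's class 47 reactions are computed by us and summarised on a card (the numbers of one class's reactions, counted together); each is, as drawn, a loss of carbon dioxide from a 1,3,4-oxadiazol-2(3H)-one to a nitrile imine; without exception they start from a 3-methyl-1,3,4-oxadiazol-2-one with an aryl or hetaryl group at position 5, a 3-ethyl-1,3,4-oxadiazol-2-one with an aryl or hetaryl group at position 5, or a 5-methyl-1,3,4-oxadiazol-2-one with an aryl or hetaryl group on nitrogen 3. All energies here are electronic, at ωB97M-V/def2-TZVP//B3LYP-D3(BJ)/def2-SVP in the gas phase, and a barrier is measured from the minimum at the reactant end of the path. The card's barriers have a median of 60.2 kcal/mol; eight of ten lie between 58.5 kcal/mol and 62.3 kcal/mol. With each member left out in turn, the median of the others misses its barrier by 1.3 kcal/mol on the mean and comes within two kcal/mol for 79% of them. For this reaction, left out of the count, the card says 60.2 kcal/mol. Computed for this reaction itself, the barrier is 58.3 kcal/mol. Held against the range that eight in ten of the card's barriers fill, this barrier lies under its lower end. The estimate came out 1.9 kcal/mol too high, a miss larger than the card's mean error of 1.3 kcal/mol. At the saddle point, C5-O9 measures 2.28 Å to 2.48 Å in eight of ten of the card's reactions, 2.46 Å by the card's estimate and 2.51 Å in the calculation; N3-C6 measures 1.66 Å to 1.77 Å in eight of ten of the card's reactions, 1.68 Å by the card's estimate and 1.70 Å in the calculation.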